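How high is the barrier of this step, when I keep meeting several numbers for one saddle point?

Begin with the drawing: `F[C:7](/[CH:5]=[CH:8]/COC[CH:2]=[CH2:6])=[CH2:3]>>F[C:7]1=[CH:5][C@H:8]2COC[C@@H:2]2[CH2:6][CH2:3]1`. A fluorine sits on C7, inside the chain C3, C7, C5, C8, and C3 is a methylene end. The tether from C8 to C2 runs through a methylene, the ether oxygen and another methylene. C2 and C6 make up the terminal alkene. The bonds C8-C2 and C3-C6 form, C5-C7 rises to a double bond, and C8-C5, C7-C3 and C2-C6 each drop to a single bond. The product has a six-membered carbon ring fused to a five-membered ring that holds the oxygen.

The step drawn here, read from left to right, is an intramolecular Diels-Alder reaction.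

The transition state we follow has the trans ring fusion. The forecaster reasoned that the short tether would stretch and twist on the way to that fusion. It thought the fluorine was no strong activator. It judged the ether oxygen too far away to assist. It reasoned that the unactivated alkene would get no electronic help. One would expect the barrier to carry a penalty on top of the normal cost of the step. For the reaction energy, the forecaster reasoned that two pi bonds becoming two sigma bonds should release energy strongly. It expected the trans junction and the new five-membered ring to give back part of that gain.

Now for the height itself. The level is ωB97M-V/def2-TZVP//B3LYP-D3(BJ)/def2-SVP in the gas phase, the energies are given in electronic energy and a barrier is counted from the reactant at its lowest located minimum, unless something else is named. For this saddle point the calculation gives a 29.1 kcal/mol barrier in electronic energy above the reactant at its lowest located minimum at ωB97M-V/def2-TZVP//B3LYP-D3(BJ)/def2-SVP in the gas phase. The blind forecast of 28.0 kcal/mol for the barrier in electronic energy above the reactant at its lowest located minimum at ωB97M-V/def2-TZVP//B3LYP-D3(BJ)/def2-SVP in the gas phase was 1.1 kcal/mol too low, which counts as a hit.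

That is the bare electronic figure, so let us climb the ladder of energies. Zero-point energy is the energy of vibration that a molecule keeps even in its lowest state. Next on the ladder comes a 29.8 kcal/mol barrier in electronic energy with zero-point energy above the reactant at its lowest located minimum at ωB97M-V/def2-TZVP//B3LYP-D3(BJ)/def2-SVP in the gas phase. Enthalpy brings a 28.5 kcal/mol barrier in enthalpy above the reactant at its lowest located minimum at ωB97M-V/def2-TZVP//B3LYP-D3(BJ)/def2-SVP in the gas phase. Then we reach a 32.6 kcal/mol barrier in free energy (harmonic, 1 atm) above the reactant at its lowest located minimum at ωB97M-V/def2-TZVP//B3LYP-D3(BJ)/def2-SVP in the gas phase. The treatment of the low modes brings a 31.7 kcal/mol barrier in free energy (low modes after Grimme, 1 atm) above the reactant at its lowest located minimum at ωB97M-V/def2-TZVP//B3LYP-D3(BJ)/def2-SVP in the gas phase. Changing the standard state leads to a 32.6 kcal/mol barrier in free energy (harmonic, 1 M) above the reactant at its lowest located minimum at ωB97M-V/def2-TZVP//B3LYP-D3(BJ)/def2-SVP in the gas phase and a 31.7 kcal/mol barrier in free energy (low modes after Grimme, 1 M) above the reactant at its lowest located minimum at ωB97M-V/def2-TZVP//B3LYP-D3(BJ)/def2-SVP in the gas phase.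

Where does the count begin? So far every count has begun at the reactant's lowest minimum. A second starting point gives a 23.9 kcal/mol barrier in electronic energy above the minimum at the reactant end of the path at ωB97M-V/def2-TZVP//B3LYP-D3(BJ)/def2-SVP in the gas phase.

Finally, look at where the step leads. This step shows a -36.4 kcal/mol reaction energy in electronic energy between the reactant and the product, each at its lowest located minimum at ωB97M-V/def2-TZVP//B3LYP-D3(BJ)/def2-SVP in the gas phase. The blind forecast of -33.0 kcal/mol for the reaction energy in electronic energy between the reactant and the product, each at its lowest located minimum at ωB97M-V/def2-TZVP//B3LYP-D3(BJ)/def2-SVP in the gas phase was 3.4 kcal/mol too high. The path shows a -41.6 kcal/mol reaction energy in electronic energy between the minima at the two ends of the path at ωB97M-V/def2-TZVP//B3LYP-D3(BJ)/def2-SVP in the gas phase. The same path also has a -38.7 kcal/mol reaction energy in electronic energy between the minima at the two ends of the path at B3LYP-D3(BJ)/def2-SVP in the gas phase.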